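I start with what the drawing gives me. One member as drawn: `C[C:9]1=[CH:4]C[CH:7]=[CH:5]1.C1COC([CH:1]=[O:2])O1>>C[C:9]1=[CH:5][C@H:7]2C[C@@H:4]1[O:2][C@@H:1]2C1OCCO1`. The diene is `C[C:9]1=[CH:4]C[CH:7]=[CH:5]1`, a five-membered ring with one methyl group. That methyl group sits on C9, and C9 stands next to C4. C4 and C7 are the two outer carbons of the diene, and each carries one hydrogen. A methylene carbon joins C4 and C7 across the ring. The aldehyde partner here is `C1COC([CH:1]=[O:2])O1`. What sits on C1? O2, one hydrogen and the group that varies.

I commit to the bonds. C7-C1 forms. C4-O2 forms. That is two new bonds, and the reacting atoms close a ring of six atoms at the transition state. C9-C4 drops to a single bond. C7-C5 drops to a single bond. C5-C9 rises to a double bond. C1-O2 drops to a single bond.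

All four members share this diene. What varies is the group on C1. The other three aldehydes are `CCC[CH:1]=[O:2]`, `[O:2]=[CH:1]C(F)F` and `[O:2]=[CH:1]c1ncco1`. I keep the labels of the first drawing for every member. So I have four groups, each bonded directly to C1: 1,3-dioxolan-2-yl, propyl, difluoromethyl and oxazol-2-yl.

I sort them by the carbon that touches C1. In the difluoromethyl group that carbon carries two fluorines. In the 1,3-dioxolan-2-yl group it carries two ring oxygens. In the oxazol-2-yl group it carries a ring oxygen and a ring nitrogen. That makes three members with two heteroatoms on that carbon. In the propyl group it is a methylene carbon, bonded to carbon and hydrogen alone. Of the four, the oxazol-2-yl group has a ring double bond at that carbon.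

What should each group do to the barrier? The forecaster reasoned that the methyl group on C9 would make the diene electron-rich. The forecaster reasoned that the barrier should fall as the aldehyde grew electron-poor. The forecaster expected that the difluoromethyl group would pull density from C1 and give the lowest barrier. The forecaster expected that the oxazol-2-yl ring would also withdraw and come a little behind it. The forecaster judged that the two oxygens of the 1,3-dioxolan-2-yl group would withdraw moderately and put it in the middle. The forecaster reasoned that propyl would act as a simple alkyl donor and give the highest barrier.

Time for energies. The level is ωB97M-V/def2-TZVP//B3LYP-D3(BJ)/def2-SVP in the gas phase, the energies are given in electronic energy and a barrier is counted from the separated molecules, unless something else is named. Each member's transition state is the exo one; the endo paths are not compared here. The blind forecast that the barriers would rise in the order the difluoromethyl member, the oxazol-2-yl member, the 1,3-dioxolan-2-yl member and the propyl member does not hold: in rising order of the barrier in electronic energy above the separated molecules at ωB97M-V/def2-TZVP//B3LYP-D3(BJ)/def2-SVP in the gas phase: the difluoromethyl member, 14.9 kcal/mol, and the 1,3-dioxolan-2-yl member, 15.3 kcal/mol, about the same; the oxazol-2-yl member, 18.3 kcal/mol; the propyl member, 23.3 kcal/mol. Across the four aldehydes I get a range of 8.4 kcal/mol between the lowest and the highest value of the barrier in electronic energy above the separated molecules at ωB97M-V/def2-TZVP//B3LYP-D3(BJ)/def2-SVP in the gas phase in the series. Beside it stands a range of 9.2 kcal/mol between the lowest and the highest value of the barrier in electronic energy above the separated molecules at B3LYP-D3(BJ)/def2-SVP in the gas phase in the series.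

What does the transition state look like? Bond orders are Wiberg bond orders in the IAO basis and charges are IAO charges, at B3LYP-D3(BJ)/def2-SVP. The transition state is central in all four members.

How far have the two new bonds come? The two forming bonds have made 42% of their change in bond order on average at the transition state of the difluoromethyl member, and the two forming bonds have made 42% of their change in bond order on average at the transition state of the 1,3-dioxolan-2-yl member. The two forming bonds have made 44% of their change in bond order on average at the transition state of the propyl member, and the two forming bonds have made 47% of their change in bond order on average at the transition state of the oxazol-2-yl member.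

Which of the two is out in front? At the transition state of the difluoromethyl member, C7-C1 is further along than C4-O2, and at the transition state of the 1,3-dioxolan-2-yl member, C7-C1 is further along than C4-O2. C7-C1 is further along than C4-O2 at the transition state of the propyl member.

How evenly do they move? I read a synchronicity of 0.72 at the transition state of the 1,3-dioxolan-2-yl member and a synchronicity of 0.77 at the transition state of the difluoromethyl member. Beside those stand a synchronicity of 0.79 at the transition state of the propyl member and a synchronicity of 0.94 at the transition state of the oxazol-2-yl member.

Now the atoms of the aldehyde. In rising order of the charge on C1 at the transition state: the oxazol-2-yl member, 0.11 e, and the 1,3-dioxolan-2-yl member, 0.12 e, and the difluoromethyl member, 0.12 e, about the same; the propyl member, 0.15 e. On the oxygen I find O2 with a charge of -0.51 e at the transition state of the 1,3-dioxolan-2-yl member and O2 with a charge of -0.49 e at the transition state of the propyl member. I also find O2 with a charge of -0.48 e at the transition state of the difluoromethyl member and O2 with a charge of -0.44 e at the transition state of the oxazol-2-yl member.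

Now the reaction energies. In rising order of the reaction energy in electronic energy between the separate, relaxed molecules of the two sides at ωB97M-V/def2-TZVP//B3LYP-D3(BJ)/def2-SVP in the gas phase: the difluoromethyl member, -19.3 kcal/mol; the 1,3-dioxolan-2-yl member, -17.6 kcal/mol; the oxazol-2-yl member, -13.9 kcal/mol; the propyl member, -11.4 kcal/mol. Does the reaction energy go along with the barrier here? Among the four members, in every pair that differs in both, the lower barrier in electronic energy above the separated molecules at ωB97M-V/def2-TZVP//B3LYP-D3(BJ)/def2-SVP in the gas phase goes with the lower reaction energy between the separate, relaxed molecules of the two sides.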